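`CC1([S@H+:7][SiH2-:8])CC1`

What stays the same in both reactions is the reacting core: a sulfur S7 that carries a hydrogen H7 and is bonded to a silicon Si8. Drawn for the methyl member, the reaction is `CC1([S@H+:7][SiH2-:8])CC1>>CC1([S:7][SiH3:8])CC1`. Drawn for the tert-butyl member, it is `CC(C)(C)C1([S@@H+:7][SiH2-:8])CC1>>CC(C)(C)C1([S:7][SiH3:8])CC1`. Reading the two drawings gives the same events in each: Si8-H7 forms and S7-H7 breaks. In each reactant, S7 bears a formal positive charge and Si8 a formal negative charge, and in each product both formal charges are gone. S7 and Si8 stay bonded to each other as drawn.

The one change sits on the carbon of the three-membered ring that holds S7. That ring carbon carries a methyl group in `CC1([SH+:7][SiH2-:8])CC1` and a tert-butyl group in `CC(C)(C)C1([SH+:7][SiH2-:8])CC1`. It gains no bond and gives up none in the step, and it stands right next to S7, the atom whose bond to H7 breaks. The varied group is therefore outside the reacting atoms, and three things have to be asked. Does it touch the barrier at all? What happens at each transition state? Where does each step end?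

An energy needs a convention before it means anything. What follows is electronic energy at ωB97M-V/def2-TZVP on geometries from B3LYP-D3(BJ)/def2-SVP in the gas phase, with each barrier counted from the reactant at its lowest located minimum, wherever nothing else is named. With that fixed, the calculation finds that from the tert-butyl member to the methyl member the barrier in electronic energy above the reactant at its lowest located minimum at ωB97M-V/def2-TZVP//B3LYP-D3(BJ)/def2-SVP in the gas phase goes down by 1.5 kcal/mol, from 21.8 kcal/mol to 20.3 kcal/mol.

A barrier is one number, and it leaves the saddle points themselves open. The charges are IAO charges and the bond orders are of Wiberg's kind, in the IAO basis, at B3LYP-D3(BJ)/def2-SVP. The varied group stands one carbon away from S7. The bond to ask about now is S7-H7, and then Si8-H7. Has either of them moved ahead of its partner in either member? At the transition state of the methyl member, Si8-H7 and S7-H7 are about equally far along, and Si8-H7 and S7-H7 are about equally far along at the transition state of the tert-butyl member.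

That settles the pairing within each member, and a careful reader still wants the comparison across them. What about the progress of these bonds and the charges on the three reacting atoms? The two members are about the same in the mean share of their change in bond order that the two forming and breaking bonds have made, the charge on Si8, the charge on S7, the charge on H7 and the synchronicity, all at the transition state.

The products `CC1([S:7][SiH3:8])CC1` and `CC(C)(C)C1([S:7][SiH3:8])CC1` remain, each with the former H7 on Si8. What reaction energy does each member come to? On the computed surface, the reaction energy in electronic energy between the reactant and the product, each at its lowest located minimum at ωB97M-V/def2-TZVP//B3LYP-D3(BJ)/def2-SVP in the gas phase for the tert-butyl member, -43.4 kcal/mol, is higher than that for the methyl member, -44.8 kcal/mol.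

One doubt is left: how far does the gap between the barriers hang on the method? In the calculation, the barrier in electronic energy above the reactant at its lowest located minimum at B3LYP-D3(BJ)/def2-SVP in the gas phase for the tert-butyl member, 17.5 kcal/mol, is higher than that for the methyl member, 15.9 kcal/mol.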